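Look at what sits on the reacting atoms before you think about anything else. In `COC(=O)[C:1](C#N)=[N+:5]=[N-:6]` the carbon C1 carries two groups, a methyl ester group and a cyano group, and it is joined to N5, with N6 at the end of the diazo chain. C1 has no hydrogen on it. In `C[C:7]#[C:2]CO` the triple bond runs between C7 and C2. C7 carries a methyl group, and C2 carries a hydroxymethyl group. The two ends of that triple bond are different, and the two ends of the diazo compound are different as well.

How many ways are there to join them? Two. On path 1, C1-C7 forms and N6-C2 forms, as in `COC(=O)[C:1](C#N)=[N+:5]=[N-:6].C[C:7]#[C:2]CO>>COC(=O)[C@:1]1(C#N)[N:5]=[N:6][C:2](CO)=[C:7]1C`. On path 2, C1-C2 forms and N6-C7 forms, as in `COC(=O)[C:1](C#N)=[N+:5]=[N-:6].C[C:7]#[C:2]CO>>COC(=O)[C@:1]1(C#N)[N:5]=[N:6][C:7](C)=[C:2]1CO`. Count the atoms of the new ring in either product: C1, N5 and N6 come from the diazo compound, C2 and C7 from the alkyne, and that makes a ring of five atoms. In both products C1-N5 drops to a single bond, and C2-C7 drops to a double bond. The ester group, the cyano group and the hydroxyl group keep all their bonds.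

What separates the two products, then? Only the placing of the groups. In `COC(=O)[C@:1]1(C#N)[N:5]=[N:6][C:2](CO)=[C:7]1C` the hydroxymethyl group stands on C2, next to N6, and the methyl group stands on C7, next to C1. In `COC(=O)[C@:1]1(C#N)[N:5]=[N:6][C:7](C)=[C:2]1CO` the methyl group stands on C7, next to N6, and the hydroxymethyl group stands on C2, next to C1.

That leaves you with open questions. How far have the new bonds come at each transition state? How high is each barrier? And what sets the two transition states apart?

One convention before you measure anything: by bond order is meant the Wiberg bond order in the IAO basis, by charge the IAO charge, at B3LYP-D3(BJ)/def2-SVP. Both transition states have the ester carbonyl group s-trans to the C1-N5 double bond, with the reacting atoms in a ring of five atoms. Start with path 1. Its saddle point shows 2.34 Å for C1-C7 and 2.12 Å for N6-C2 at the transition state of path 1. Which of the two new bonds has come further? At the transition state of path 1, N6-C2 and C1-C7 are about equally far along. Now turn to path 2. The optimised structure has 2.31 Å for C1-C2 and 2.13 Å for N6-C7 at the transition state of path 2. And the same question here? N6-C7 and C1-C2 are about equally far along at the transition state of path 2. Where do these saddle points stand along the way from reactants to products? The transition state is early in both paths.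

Now for the heights. From here on, energies are given in electronic energy at ωB97M-V/def2-TZVP//B3LYP-D3(BJ)/def2-SVP in the gas phase, unless something else is named, and a barrier is counted from the separated molecules. Both paths start from the same two molecules, and you can set their barriers side by side. In the calculation, the barrier in electronic energy above the separated molecules at ωB97M-V/def2-TZVP//B3LYP-D3(BJ)/def2-SVP in the gas phase on path 2, 21.5 kcal/mol, and that on path 1, 21.4 kcal/mol, are about the same. Stated as a gap, the barrier in electronic energy above the separated molecules at ωB97M-V/def2-TZVP//B3LYP-D3(BJ)/def2-SVP in the gas phase of path 1 and that of path 2 lie 0.1 kcal/mol apart, which counts as about the same. Does that gap single out one path? Path 1 and path 2 lie too close to name a winner.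

What can you compare at the two saddle points? Begin with the atoms of the diazo end: the two paths are about the same in the charge on C1 and the charge on N6, all at the transition state. Next come the two alkyne carbons. Path 1 shows a charge of -0.02 e on C7 at the transition state of path 1 and a charge of -0.08 e on C2. Path 2 shows a charge of -0.04 e on C7 at the transition state of path 2 and a charge of -0.07 e on C2.

And what about the products on the far side? The reaction energy in electronic energy between the separate, relaxed molecules of the two sides at ωB97M-V/def2-TZVP//B3LYP-D3(BJ)/def2-SVP in the gas phase on path 2, -45.7 kcal/mol, is lower than that on path 1, -43.7 kcal/mol. Finally, set beside all this the barriers from the geometry optimisation itself: the barrier in electronic energy above the separated molecules at B3LYP-D3(BJ)/def2-SVP in the gas phase on path 2, 15.5 kcal/mol, and that on path 1, 14.7 kcal/mol, are about the same.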